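In the sulfine `CC(C)/[CH:5]=[S+:1]/[O-:2]`, C5 bears an isopropyl group and one hydrogen, and it is double-bonded to S1, which also carries O2. In the alkene `[CH2:8]=[C:6](C)C(F)F`, C6 bears a methyl group and a difluoromethyl group, while C8 is a bare methylene end. The step is drawn as `CC(C)/[CH:5]=[S+:1]/[O-:2].C[C:6](C(F)F)=[CH2:8]>>CC(C)[C@@H:5]1[S:1][O:2][CH2:8][C@:6]1(C)C(F)F`. As drawn, from left to right, this step is a 1,3-dipolar cycloaddition of a sulfine (a thiocarbonyl oxide) to an alkene. C5-C6 and O2-C8 are the new bonds. C5-S1 drops to a single bond, and C6-C8 drops to a single bond. The drawn product is a five-membered ring. The transition state is exo, and the reacting atoms form a ring of five atoms in it. Endo and exo go by the alkene's methyl group here, and not by its difluoromethyl group.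

The forecaster reasoned that the forming C5-C6 bond would bring two branched fragments together. It thought that a quaternary center at C6 would raise the cost of reaching the transition state. The forecaster expected the difluoromethyl group to lower the frontier orbital energies of the alkene and to offset part of that cost. The forecaster judged the sulfine to be a weak dipole, and it expected this to add to the barrier. On the energy of the whole step, the forecaster reasoned that two sigma bonds would replace two pi bonds. It expected one of those pi bonds, the carbon-sulfur one, to be weak and the driving force to be strong. The forecaster expected the new ring and its weak sulfur-oxygen single bond to take back part of that gain.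

Unless something else is named, an energy here is an electronic energy at ωB97M-V/def2-TZVP on geometries from B3LYP-D3(BJ)/def2-SVP in the gas phase, and a barrier is counted from the separated molecules. The calculation assigns the step a 21.9 kcal/mol barrier in electronic energy above the separated molecules at ωB97M-V/def2-TZVP//B3LYP-D3(BJ)/def2-SVP in the gas phase. The blind forecast of 19.0 kcal/mol for the barrier in electronic energy above the separated molecules at ωB97M-V/def2-TZVP//B3LYP-D3(BJ)/def2-SVP in the gas phase lies 2.9 kcal/mol under the calculated value.

The bare electronic energy is only the starting point of a series. Zero-point energy comes first, and the saddle point then carries a 23.4 kcal/mol barrier in electronic energy with zero-point energy above the separated molecules at ωB97M-V/def2-TZVP//B3LYP-D3(BJ)/def2-SVP in the gas phase. The enthalpy of activation is the heat taken up at constant pressure in passing from the separated molecules to the saddle point. For this quantity the calculation arrives at a 22.7 kcal/mol barrier in enthalpy above the separated molecules at ωB97M-V/def2-TZVP//B3LYP-D3(BJ)/def2-SVP in the gas phase. Free energy comes next, and the step stands at a 37.2 kcal/mol barrier in free energy (harmonic, 1 atm) above the separated molecules at ωB97M-V/def2-TZVP//B3LYP-D3(BJ)/def2-SVP in the gas phase. Changing the treatment of the soft vibrations gives a 37.6 kcal/mol barrier in free energy (low modes after Grimme, 1 atm) above the separated molecules at ωB97M-V/def2-TZVP//B3LYP-D3(BJ)/def2-SVP in the gas phase. Changing the standard state gives a 35.3 kcal/mol barrier in free energy (harmonic, 1 M) above the separated molecules at ωB97M-V/def2-TZVP//B3LYP-D3(BJ)/def2-SVP in the gas phase. Making both changes gives a 35.7 kcal/mol barrier in free energy (low modes after Grimme, 1 M) above the separated molecules at ωB97M-V/def2-TZVP//B3LYP-D3(BJ)/def2-SVP in the gas phase.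

The method can be varied as well, on unchanged structures: with the saddle point and the minima on both sides kept as optimised at B3LYP-D3(BJ)/def2-SVP, the barrier in electronic energy above the separated molecules in the gas phase comes to 9.5 kcal/mol at B3LYP-D3(BJ)/def2-SVP, 20.2 kcal/mol at B3LYP-D3(BJ)/def2-TZVP, 14.7 kcal/mol at M06-2X/6-311+G(d,p), 19.2 kcal/mol at PBE0-D3(BJ)/def2-TZVP and 21.9 kcal/mol at ωB97M-V/def2-TZVP. Set against B3LYP-D3(BJ)/def2-SVP, B3LYP-D3(BJ)/def2-TZVP//B3LYP-D3(BJ)/def2-SVP raises the barrier, counted from the separated molecules, by 10.7 kcal/mol, both in electronic energy in the gas phase. Likewise, set against B3LYP-D3(BJ)/def2-SVP, PBE0-D3(BJ)/def2-TZVP//B3LYP-D3(BJ)/def2-SVP raises the barrier, counted from the separated molecules, by 9.8 kcal/mol, both in electronic energy in the gas phase. In the same comparison, set against B3LYP-D3(BJ)/def2-SVP, M06-2X/6-311+G(d,p)//B3LYP-D3(BJ)/def2-SVP raises the barrier, counted from the separated molecules, by 5.2 kcal/mol, both in electronic energy in the gas phase.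

The step ends in the five-membered ring. The path has a reaction energy in electronic energy between the minima at the two ends of the path at B3LYP-D3(BJ)/def2-SVP in the gas phase that comes to -30.2 kcal/mol. The step shows a reaction energy in electronic energy between the minima at the two ends of the path at ωB97M-V/def2-TZVP//B3LYP-D3(BJ)/def2-SVP in the gas phase that comes to -25.1 kcal/mol. It also has a reaction energy in electronic energy between the separate, relaxed molecules of the two sides at ωB97M-V/def2-TZVP//B3LYP-D3(BJ)/def2-SVP in the gas phase that comes to -32.6 kcal/mol. The blind forecast of -27.0 kcal/mol for the reaction energy in electronic energy between the separate, relaxed molecules of the two sides at ωB97M-V/def2-TZVP//B3LYP-D3(BJ)/def2-SVP in the gas phase lies 5.6 kcal/mol over the calculated value.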